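`CC(=O)Oc1ccc([C:9]#[N+:1][S-:6])cc1.Br[C:5]#[CH:7]`

C9 carries an aryl ring whose opposite position holds the ester group, an acetate bound to the ring through oxygen. C9 is triple-bonded to N1, and N1 is bonded to the terminal sulfur S6, so the chain C9, N1, S6 ends in sulfur. N1 bears a formal positive charge and S6 a formal negative charge. The partner is an alkyne: C5 carries bromine, C7 carries hydrogen, and the two carbons are triple-bonded. The reaction as drawn is `CC(=O)Oc1ccc([C:9]#[N+:1][S-:6])cc1.Br[C:5]#[CH:7]>>CC(=O)Oc1ccc(-[c:9]2[n:1][s:6][c:5](Br)[cH:7]2)cc1`.

What does the drawn product hold? `CC(=O)Oc1ccc(-c2cc(Br)sn2)cc1` has a five-membered ring of three carbons, one nitrogen and one sulfur, with the nitrogen and the sulfur bonded to each other. Neither formal charge remains, and the aryl ring and the ester group stand unchanged.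

Which atoms of the alkyne meet which ends of the chain? Read the product's ring around: C9, N1, S6, C5, C7, and back to C9. S6 has a new bond to the carbon with bromine, and C9 has a new bond to the carbon with hydrogen. So S6-C5 forms and C9-C7 forms, and the bromine stands next to the sulfur in the ring.

What becomes of the two triple bonds? C9-N1 and C7-C5 are triple as drawn, and both stand in the ring of the product. Each of these atom pairs stays bonded. C5 keeps its bromine and C7 keeps its hydrogen.

How high is the saddle point between the complex of the two partners and this ring?

Energies are electronic, at B3LYP-D3(BJ)/def2-SVP; the barrier is counted from the complex of the two partners; each number in a solvent rests on single points at the gas-phase geometries and is set against the gas phase; 0.5 kcal/mol or less counts as about the same. The calculation finds a barrier of 16.8 kcal/mol in the gas phase for this step.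

For acetonitrile, the conductor-like model raises the barrier by 1.4 kcal/mol; SMD raises it by 1.0 kcal/mol.

For toluene, the conductor-like model raises the barrier by 0.8 kcal/mol; SMD raises it by 0.5 kcal/mol: the second counts as about the same as in the gas phase.

In the conductor-like model the barrier comes out 0.6 kcal/mol higher in acetonitrile than in toluene.

Charges are IAO charges. The labelled atoms are C9, N1 and S6 of the chain and C5 and C7 of the alkyne, and at them C9-C7 and S6-C5 form and the triple bonds C9-N1 and C7-C5 change their order.

At the transition state the labelled atoms bear about as much charge, signs aside, as at the reactant end of the path. Take 100 steps computed alike whose labelled atoms bear about as much charge, signs aside, at the transition state: acetonitrile in the conductor-like model lowers the barrier in 46 of them, leaves it about the same in 36 and raises it in 18; this step is among the 18 with the higher barrier; in SMD acetonitrile raises this step's barrier.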